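You asked what this step does, and the answer starts at the drawing: `[Rh+2:4]<-1<-2<-3<-4(<-[cH]5[cH]1[cH]4[cH]2[cH-]35)([O:7]C(C(C)(C)C)=[O:6])<-[n:2]1c([NH:3]c2ccc(cc2)Cl)[nH]c(c(C#N)c1-c1ccc(OC)c[cH:5]1)=O>>[Rh+2:4]<-1<-2<-3<-45(<-[cH]6[cH]1[cH]2[cH-]3[cH]46)(<-[n:2]1c([nH]c(c(C#N)c1-c1[c:5]5cc(OC)cc1)=O)[NH:3]c1ccc(Cl)cc1)<-[O:7]=C([OH:6])C(C)(C)C`
Coordinates and energies are those of OrbMol v2, a neural network potential.

Begin at the far end, at the chlorine on the para position of a benzene ring. That ring hangs on an amino nitrogen carrying H3, and this nitrogen sits on a carbon of a pyrimidinone ring. Follow that ring around: it holds a nitrogen with its own hydrogen, a carbonyl, a carbon with a nitrile, and a carbon bearing a second benzene ring, which has a methoxy group. On that second ring, next to the link, lies C5 with H5. The pyrimidinone carbon bearing the amino group also touches N2, and N2 leads to the metal.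

At the start Rh4 holds cyclopentadienyl and pivalate. O7 is the pivalate atom on the metal, and O6 is its partner.

The step is a metalation of an aromatic carbon by rhodium, with the proton passed to a bound carboxylate.

Which atoms change partners? By the drawing, Rh4-C5 and H5-O6 form, and C5-H5 breaks. The end drawing closes a new ring through Rh4, N2 and C5, with pivalic acid held at O7.

Does C5 begin far from the metal? At the start C5 touches Rh4, though the drawing shows no bond.

How does the metal approach? Rh4-C5 goes from 2.48 Å before the step to 2.19 Å at the transition state and to 2.01 Å after the step.

How far has the proton travelled at the saddle point? Before the step C5-H5 is 1.09 Å, at the transition state 1.30 Å, and at the transition state H5-O6 is 1.37 Å, after the step 0.98 Å.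

What path does it take? The angle C5-H5-O6 is 165° in the transition structure, and the angle O7-Rh4-C5 is 102° at the transition state.

What do the other atoms on the metal do? Rh4-O7 reads 2.07 Å at the transition state, against 2.04 Å before the step and 2.14 Å after the step. Rh4-N2 is 2.11 Å before the step, 2.09 Å in the transition state and 2.08 Å after the step, and the angle N2-Rh4-C5 is 77° at the transition state and 78° after the step.

Does H3 stay in touch with the pivalate? The contact H3···O7 goes from 1.9 Å through 2.0 Å at the transition state to 2.4 Å.

Now the energies. The whole carries one positive charge, and no counterion was included.

OrbMol v2 imitates ωB97M-V/def2-TZVPD; a small network trained at that level on similar steps corrected its electronic energies.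

Zero-point energy is missing from the electronic energies, and a hydrogen moves in this step.

Energies are gas-phase electronic energy, measured from the starting minimum.

The path passes over a saddle point 9.5 kcal/mol above the start.

The path started from one starting conformer.

Counted from the start, the final form is 10.3 kcal/mol lower. That end form faces 19.8 kcal/mol for the reverse step. The start is the form with one carboxylate arm free, and the cost of reaching it from the chelate is not counted.

The earlier and later steps of the cycle were not computed.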